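A: Start with the drawing: `CCC(=O)/[CH:3]=[CH:1]/COC/[CH:8]=[CH:5]/[CH:9]=[CH2:6]>>CCC(=O)[C@H:3]1[CH2:6][CH:9]=[CH:5][C@H:8]2COC[C@@H:1]21`. C3 and C1 share a double bond. C3 carries a carbonyl group that ends in an ethyl group. C1 carries a methylene group that leads through the ether oxygen and a second methylene group to C8. C8 is one end of a diene that runs through C5 and C9 to the methylene end C6.

B: Which bonds change?

A: The new bonds are C6-C3 and C8-C1. C3-C1 drops to a single bond, C6-C9 drops to a single bond, C5-C8 drops to a single bond, and C9-C5 rises to a double bond. The product has a six-membered carbocycle fused to a five-membered ring that holds the ether oxygen.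

B: What class of step is that?

A: As drawn, from left to right, this step is an intramolecular Diels-Alder reaction.

B: Where do the geometries come from?

A: The saddle point and the minima on both sides were optimised at B3LYP-D3(BJ)/def2-SVP, and every other level here is a single point on those geometries. The saddle point has a trans ring fusion, and the carbonyl group on C3 is s-cis: its oxygen lies on the same side of its bond to C3 as the double bond C3-C1.

B: How high is the barrier on those geometries, and what is the reaction energy?

A: Unless something else is named, barriers are counted from the reactant at its lowest located minimum and given in electronic energy, in the gas phase, at B3LYP-D3(BJ)/def2-SVP. The step has an 18.7 kcal/mol barrier at B3LYP-D3(BJ)/def2-SVP in the gas phase, in electronic energy, above the reactant at its lowest located minimum. Between its two ends the calculation gives a -28.5 kcal/mol reaction energy at B3LYP-D3(BJ)/def2-SVP in the gas phase, in electronic energy, between the reactant and the product, each at its lowest located minimum.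

B: What does B3LYP/6-31G(d) give?

A: This single point yields a 25.2 kcal/mol barrier at B3LYP/6-31G(d)//B3LYP-D3(BJ)/def2-SVP in the gas phase, in electronic energy, above the reactant at its lowest located minimum. For the whole step it has a -23.2 kcal/mol reaction energy at B3LYP/6-31G(d)//B3LYP-D3(BJ)/def2-SVP in the gas phase, in electronic energy, between the reactant and the product, each at its lowest located minimum. With B3LYP-D3(BJ)/def2-SVP as the reference, B3LYP/6-31G(d)//B3LYP-D3(BJ)/def2-SVP gives a barrier, counted from the reactant at its lowest located minimum, that is 6.5 kcal/mol higher, in electronic energy in the gas phase.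

B: Now PBE0-D3(BJ)/def2-SVP.

A: Here the step has a 16.0 kcal/mol barrier at PBE0-D3(BJ)/def2-SVP//B3LYP-D3(BJ)/def2-SVP in the gas phase, in electronic energy, above the reactant at its lowest located minimum. Its two ends stand apart by a -39.1 kcal/mol reaction energy at PBE0-D3(BJ)/def2-SVP//B3LYP-D3(BJ)/def2-SVP in the gas phase, in electronic energy, between the reactant and the product, each at its lowest located minimum. With B3LYP-D3(BJ)/def2-SVP as the reference, PBE0-D3(BJ)/def2-SVP//B3LYP-D3(BJ)/def2-SVP gives a barrier, counted from the reactant at its lowest located minimum, that is 2.7 kcal/mol lower, in electronic energy in the gas phase.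

B: Two levels remain. What comes from ωB97M-V/def2-TZVP?

A: The single point there yields a 22.4 kcal/mol barrier at ωB97M-V/def2-TZVP//B3LYP-D3(BJ)/def2-SVP in the gas phase, in electronic energy, above the reactant at its lowest located minimum. The step as a whole comes to a -33.6 kcal/mol reaction energy at ωB97M-V/def2-TZVP//B3LYP-D3(BJ)/def2-SVP in the gas phase, in electronic energy, between the reactant and the product, each at its lowest located minimum. With B3LYP-D3(BJ)/def2-SVP as the reference, ωB97M-V/def2-TZVP//B3LYP-D3(BJ)/def2-SVP gives a barrier, counted from the reactant at its lowest located minimum, that is 3.7 kcal/mol higher, in electronic energy in the gas phase.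

B: And ωB97X-D/6-311+G(d,p)?

A: On the same saddle point the calculation has a 22.2 kcal/mol barrier at ωB97X-D/6-311+G(d,p)//B3LYP-D3(BJ)/def2-SVP in the gas phase, in electronic energy, above the reactant at its lowest located minimum. For reactant and product it has a -33.9 kcal/mol reaction energy at ωB97X-D/6-311+G(d,p)//B3LYP-D3(BJ)/def2-SVP in the gas phase, in electronic energy, between the reactant and the product, each at its lowest located minimum. With B3LYP-D3(BJ)/def2-SVP as the reference, ωB97X-D/6-311+G(d,p)//B3LYP-D3(BJ)/def2-SVP gives a barrier, counted from the reactant at its lowest located minimum, that is 3.5 kcal/mol higher, in electronic energy in the gas phase.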